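`C[N:10]1[C:4](=[O:8])[C:7](=[O:3])[C:6](Cl)=[C:9]1Oc1ccccc1>>C/[N:10]=[C:9](\Oc1ccccc1)[C:6](Cl)=[C:7]=[O:3].[C-:4]#[O+:8]`

`C[N:10]1[C:4](=[O:8])[C:7](=O)[C:6](Cl)=[C:9]1c1c(F)c(F)c(F)c(F)c1F>>C/[N:10]=[C:9](\c1c(F)c(F)c(F)c(F)c1F)[C:6](Cl)=[C:7]=O.[C-:4]#[O+:8]`

One class holds both reactions shown: taken from left to right as drawn, either one is a loss of carbon monoxide from a pyrrole-2,3-dione to an imidoylketene.

One group is changed from one drawing to the other: the phenoxy member has a phenoxy group on C9, joined through its oxygen, and the pentafluorophenyl member has a pentafluorophenyl group there, joined through a ring carbon. The left-hand side of each reaction holds a single molecule, a five-membered ring made of N10, C4, C7, C6 and C9, with carbonyl groups at C4 and C7 and a double bond between C6 and C9. The right-hand side of each holds two molecules: an open chain running from N10 through C9 and C6 to C7, and carbon monoxide, made of C4 and O8. Two bonds are gone in both reactions: N10-C4 and C4-C7 break, so the ring is open and C4 stands apart with O8. The other changes are changes of bond type. N10-C9 rises to a double bond. C7-C6 rises to a double bond. C6-C9 drops to a single bond. C4-O8 rises to a triple bond. The changed group sits directly on an atom whose bonds change. On the left-hand side, C9 carries it inside the ring, next to N10, the atom that loses C4. On the right-hand side, C9 carries it in the open chain, between the double bond to N10 and the single bond to C6.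

A difference of 1.0 kcal/mol or less is too close to call; above that, the lower reaction energy is the more negative or less positive one; both reaction energies are defined alike: the difference between the separate, relaxed molecules of the two sides, with the left-hand side subtracted; neither the level nor the medium changes: each number is a reaction energy at B3LYP-D3(BJ)/def2-SVP in the gas phase; the structures of reactants and products were optimised once, at B3LYP-D3(BJ)/def2-SVP, and their harmonic frequencies come from that level too; the conditions behind a free energy are an ideal gas at 1 atm for each molecule, and 298.15 K; two product molecules have more free motion than the one reactant had, and only the free energy counts that gain of entropy.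

The phenoxy member has a reaction energy of 42.0 kcal/mol in electronic energy, the pentafluorophenyl member one of 43.8 kcal/mol, so that the phenoxy member lies 1.8 kcal/mol lower.

In free energy the reaction energy of the phenoxy member is 26.2 kcal/mol and that of the pentafluorophenyl member 27.1 kcal/mol; with a difference of 0.9 kcal/mol no lower member is named.

The difference, the pentafluorophenyl member's reaction energy less the phenoxy member's, is what a formal exchange would cost or give: the pentafluorophenyl member's reaction forwards together with the phenoxy member's backwards.

From electronic energy to free energy, -15.8 kcal/mol is the shift of the phenoxy member's reaction energy and -16.7 kcal/mol that of the pentafluorophenyl member's; the difference was +1.8 kcal/mol and becomes +0.9 kcal/mol: a change of 0.9 kcal/mol.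

From 158 reactions of this class 252 pairs were formed and counted: a reaction energy shifts by 16.5 kcal/mol in the median, a difference by 0.4 kcal/mol (sizes only); eight in ten differences change by 0.9 kcal/mol at most; for the 196 pairs that can be ranked in electronic energy, the ranking in free energy is the same in 190, reversed in none and too close to call in 6; the pairs counted for the class include this pair.

For one more pair from the class, take the difference as it stands in electronic energy and use that value in free energy: eight pairs out of ten stay within 0.9 kcal/mol; the ranking is kept in 190 of 196 ranked pairs; a difference changes by 0.4 kcal/mol in the median, a reaction energy on its own shifts by 16.5 kcal/mol: at least twice as much; the accuracy of the harmonic treatment is not what these counts test.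

Carried over unchanged, this pair's difference would be off by 0.9 kcal/mol, within the 0.9 kcal/mol allowed; the phenoxy member lies lower in electronic energy, while in free energy no lower member can be named.

How often such an estimate holds was counted on some computed cases of the class; for further cases it may hold less often.

B3LYP-D3(BJ)/def2-SVP puts the electronic reaction energies too high: on the same geometries ωB97M-V/def2-TZVP gives +32.5 kcal/mol for the phenoxy member and +33.5 kcal/mol for the pentafluorophenyl member.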